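What exactly changes at the reacting atoms of this diazo ketone, and how high is the barrier to that change?

Let us start with the left side as drawn: `COc1cccc(C[CH2:9][C:1](=O)[CH:8]=[N+:6]=[N-:3])c1`. The carbonyl carbon C1 carries its oxygen and has two carbon neighbours. On one side stands C8, a carbon with one hydrogen that bears the diazo group; N6 is the inner nitrogen, with the formal positive charge, and N3 the outer one, with the formal negative charge. On the other side stands C9, a methylene group. Its further neighbour is a second methylene group, and that one is attached to a benzene ring with a methoxy group in the meta position. Here is the whole reaction: `COc1cccc(C[CH2:9][C:1](=O)[CH:8]=[N+:6]=[N-:3])c1>>COc1cccc(C[CH2:9][CH:8]=[C:1]=O)c1.[N:6]#[N:3]`. The step drawn here, read from left to right, is a Wolff rearrangement.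

Now take the changes in turn. C8-N6 breaks, and N6 and N3 depart as a separate molecule. The N6-N3 bond, drawn double in the diazo group, is a triple bond in `N#N`. C9-C1 breaks and C9-C8 forms, in the same step: the methylene carbon C9, with its chain and the ring, has exchanged C1 for C8 as its carbon partner. C1-C8 rises to a double bond. What is new in the ketene `COc1cccc(C[CH2:9][CH:8]=[C:1]=O)c1` is the pair of adjacent double bonds running from C8 through C1 to the oxygen: C1 now bears these two double bonds, and C8 bears its hydrogen and C9.

Barriers from the reactant at its lowest located minimum, in electronic energy, in the gas phase, on geometries optimised at B3LYP-D3(BJ)/def2-SVP. This step's barrier is 36.6 kcal/mol at M06-2X/def2-TZVP and 32.7 kcal/mol at ωB97M-V/def2-TZVP: it moves by -3.9 kcal/mol. Over 101 steps of the class, computed alike, that change has a median of -4.0 kcal/mol; its middle eight tenths run from -4.3 kcal/mol to -3.7 kcal/mol: this step lies inside that span. Add the class's median to a barrier at M06-2X/def2-TZVP: in eight of ten or more of these steps the sum lay within 0.3 kcal/mol of the barrier at ωB97M-V/def2-TZVP; on a next step of the class allow for as much. On this step itself 36.6 kcal/mol with the median added gives 32.6 kcal/mol, 0.1 kcal/mol from the 32.7 kcal/mol at ωB97M-V/def2-TZVP: within that allowance; with nothing added the two barriers lie 3.9 kcal/mol apart; this step is itself among the 101 steps counted.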